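I start with what is drawn: `CC[C@H:4]([CH:7]=[CH2:3])[O:9][C:6](N(C)C)=[CH2:8]`. C4 carries an ethyl group, the vinyl unit C7 and C3, and the oxygen O9. O9 is bonded to C6. C6 carries a dimethylamino group and the methylene end C8. The target is `CC/[CH:4]=[CH:7]/[CH2:3][CH2:8][C:6](N(C)C)=[O:9]`.

I list the changes. C8-C3 forms. O9-C4 breaks. C6-O9 rises to a double bond, and C4-C7 rises to a double bond. C8-C6 drops to a single bond, and C7-C3 drops to a single bond. The reacting atoms form a ring of six atoms at the transition state, and its shape is a boat.

What would one say without any number? The forecaster reasoned that the dimethylamino group should push electron density toward C8 and steady C6 while the carbon-oxygen bond stretches. It expected this to make the climb easier than for a plain vinyl ether. The forecaster assumed that a chair would be the cheaper shape, and it reasoned that the boat should cost extra through eclipsing and a flagpole-like contact between the two ends. Its barrier guess was the expected chair value with that penalty added. For the reaction energy the forecaster argued that the new amide carbonyl should pay well, and it expected the internal trans alkene to add to the gain.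

Now I need an energy, and I fix my convention: barriers are counted from the reactant at its lowest located minimum; unless something else is named they are given in electronic energy, in the gas phase, at ωB97M-V/def2-TZVP//B3LYP-D3(BJ)/def2-SVP. For this saddle point the calculation gives a barrier in electronic energy above the reactant at its lowest located minimum at ωB97M-V/def2-TZVP//B3LYP-D3(BJ)/def2-SVP in the gas phase that comes to 26.9 kcal/mol. On the height of the climb, the blind forecast of 28.0 kcal/mol for the barrier in electronic energy above the reactant at its lowest located minimum at ωB97M-V/def2-TZVP//B3LYP-D3(BJ)/def2-SVP in the gas phase lies 1.1 kcal/mol over the calculated value and counts as a hit. The blind forecast of -24.0 kcal/mol for the reaction energy in electronic energy between the separate, relaxed molecules of the two sides at ωB97M-V/def2-TZVP//B3LYP-D3(BJ)/def2-SVP in the gas phase lies 7.8 kcal/mol over the calculated value.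

That was the bare electronic number. I walk through the other kinds. Zero-point energy comes next: going from electronic energy to electronic energy with zero-point energy at B3LYP-D3(BJ)/def2-SVP in the gas phase lowers the barrier, counted from the reactant at its lowest located minimum, by 1.1 kcal/mol. The enthalpy of activation is the difference in heat content between saddle point and reactant, that is, electronic energy plus zero-point and thermal terms. I place it: going from electronic energy to enthalpy at B3LYP-D3(BJ)/def2-SVP in the gas phase lowers the barrier, counted from the reactant at its lowest located minimum, by 1.5 kcal/mol. The value itself is a barrier in enthalpy above the reactant at its lowest located minimum at ωB97M-V/def2-TZVP//B3LYP-D3(BJ)/def2-SVP in the gas phase that comes to 25.5 kcal/mol. Then free energy, where I find a barrier in free energy (harmonic, 1 atm) above the reactant at its lowest located minimum at ωB97M-V/def2-TZVP//B3LYP-D3(BJ)/def2-SVP in the gas phase that comes to 26.9 kcal/mol. Treating the low modes differently, I get a barrier in free energy (low modes after Grimme, 1 atm) above the reactant at its lowest located minimum at ωB97M-V/def2-TZVP//B3LYP-D3(BJ)/def2-SVP in the gas phase that comes to 26.5 kcal/mol. The standard state remains, and there going from electronic energy to free energy (low modes after Grimme, 1 M) at B3LYP-D3(BJ)/def2-SVP in the gas phase moves the barrier, counted from the reactant at its lowest located minimum, by 0.5 kcal/mol, which counts as about the same.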